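`C[Si](C)(C)[N:5]=[N+:7]=[N-:1].COC[CH:9]=[CH2:2]>>COC[C@H:9]1[N:5]([Si](C)(C)C)[N:7]=[N:1][CH2:2]1`

`C[Si](C)(C)[N:5]=[N+:7]=[N-:1].C[CH:9]=[CH2:2]>>C[Si](C)(C)[N:5]1[N:7]=[N:1][CH2:2][C@H:9]1C`

One class holds both reactions shown: taken from left to right as drawn, either one is a 1,3-dipolar cycloaddition of an azide to an alkene.

Both reactions start from one and the same azide, trimethylsilyl azide, whose three-nitrogen chain N5, N7, N1 carries the silicon on N5, with a formal positive charge on N7 and a formal negative charge on N1. On the left-hand side of the methoxymethyl member this azide stands beside an alkene with the double bond C9-C2, where C2 is a methylene end and C9 bears a methoxymethyl group; on the left-hand side of the methyl member the alkene has a methyl group on C9. The right-hand side of each member is a single molecule with a five-membered ring of N5, N7, N1, C2 and C9. That ring has two bonds that the left-hand side lacks: N5-C9 and N1-C2. N5-N7 drops to a single bond, C9-C2 drops to a single bond, and the formal charges on N7 and N1 are gone. The one group changed is the substituent on C9: methoxymethyl in one member, methyl in the other. On each side it is bonded directly to C9, an atom whose bonds change: an alkene carbon on the left, a ring carbon bonded to N5 and C2 on the right. In the methoxymethyl member the oxygen stands two bonds from C9, beyond a methylene carbon.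

The level B3LYP-D3(BJ)/def2-SVP and electronic energy are common to the four reaction energies; both reaction energies are defined alike: the difference between the separate, relaxed molecules of the two sides, with the left-hand side subtracted; the structures of reactants and products were optimised once, in the gas phase, and both media use them; which member has the lower, that is the more negative, reaction energy is said only for differences above 1.0 kcal/mol.

Taken in the gas phase, the reaction energy is -26.0 kcal/mol in the methoxymethyl member's case and -21.7 kcal/mol in the methyl member's: a difference of 4.3 kcal/mol, and the methoxymethyl member lies lower.

In a conductor-like polarizable continuum model of acetonitrile the reaction energy of the methoxymethyl member is -26.6 kcal/mol and that of the methyl member -23.4 kcal/mol: the methoxymethyl member is lower in reaction energy by 3.2 kcal/mol.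

The difference, the methyl member's reaction energy less the methoxymethyl member's, is what a formal exchange would cost or give: the methyl member's reaction forwards together with the methoxymethyl member's backwards.

From the gas phase to the conductor-like model of acetonitrile, -0.6 kcal/mol is the shift of the methoxymethyl member's reaction energy and -1.7 kcal/mol that of the methyl member's: the difference goes from +4.3 kcal/mol to +3.2 kcal/mol, a change of 1.1 kcal/mol.

For this class the count runs over 837 pairs, which draw on 758 reactions: one reaction energy shifts by 1.0 kcal/mol and a pair's difference by 0.5 kcal/mol (median sizes); in eight pairs out of ten the difference changes by 1.3 kcal/mol at most; for the 574 pairs that can be ranked in the gas phase, the ranking in the conductor-like model of acetonitrile is the same in 505, reversed in 8 and too close to call in 61; this pair is one of the pairs counted for the class.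

For one more pair from the class, the difference in the gas phase is kept as the estimate in the conductor-like model of acetonitrile, with 1.3 kcal/mol either way covering eight cases out of ten; the ranking is kept in 505 of 574 ranked pairs; for a single reaction energy the median shift is 1.0 kcal/mol: at least twice a difference's 0.5 kcal/mol; agreement between the two settings is counted; the accuracy of the continuum model is a separate matter.

Carried over unchanged, this pair's difference would be off by 1.1 kcal/mol, within the 1.3 kcal/mol allowed; the methoxymethyl member stays the lower member, in the gas phase and in the conductor-like model of acetonitrile.

How often such an estimate holds was counted on some computed cases of the class; for further cases it may hold less often.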